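`O=c1o[cH:4][cH:2][cH:1][c:3]1F.c1coc([C:8]#[CH:5])c1>>O=C1O[C@H:4]2[CH:2]=[CH:1][C@:3]1(F)[CH:5]=[C:8]2c1ccco1`

`O=c1o[cH:4][cH:2][cH:1][c:3]1F.[CH:5]#[CH:8]>>O=C1O[C@H:4]2[CH:2]=[CH:1][C@:3]1(F)[CH:5]=[CH:8]2`

As drawn, from left to right, either reaction is a Diels-Alder reaction of a 2-pyrone with an alkyne.

The 2-furyl member and the hydrogen member share one diene, the same fluorinated pyrone. This molecule is a six-membered ring of five carbon atoms and one oxygen atom, with a carbonyl group on a carbon next to that ring oxygen. Its diene unit runs C3, C1, C2, C4: C3 carries the fluorine and is bonded to the carbonyl carbon, and C4 carries a hydrogen and is bonded to the ring oxygen. The partner in each case is a terminal alkyne, with C5 as the carbon that bears hydrogen and C8 as the other alkyne carbon. Two bonds form in both members: C3-C5 and C4-C8. No bond breaks. C3-C1 and C2-C4 drop to single bonds, C1-C2 rises to a double bond, and the triple bond C5-C8 drops to a double bond. The one group that changes is the substituent on C8, an atom that gains a bond. In the 2-furyl member C8 carries a 2-furyl group; in the hydrogen member it carries hydrogen, and the partner is ethyne. Each product is a bicyclic lactone with bridgeheads C3 and C4. Three bridges join them: C1-C2, C5-C8 and the ester unit of carbonyl carbon and ring oxygen. The fluorine stays on C3.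

The kind of energy and the level stay the same throughout: electronic energy, at B3LYP-D3(BJ)/def2-SVP; two barriers that lie 1.0 kcal/mol or less apart count as too close to call; either member's barrier starts from the separated molecules; no structure is optimised anew in the solvent model: the geometries are the gas-phase ones. In the gas phase the calculation gives 15.1 kcal/mol for the 2-furyl member and 17.4 kcal/mol for the hydrogen member; between the two lies a gap of 2.3 kcal/mol, the 2-furyl member being the lower. For the 2-furyl member the barrier in a conductor-like polarizable continuum model of acetonitrile is 17.3 kcal/mol, for the hydrogen member it is 18.7 kcal/mol; the 2-furyl member's is the lower by 1.4 kcal/mol. The barriers move by +2.2 kcal/mol for the 2-furyl member and by +1.3 kcal/mol for the hydrogen member between the gas phase and the conductor-like model of acetonitrile; the gap, the hydrogen member's barrier less the 2-furyl member's, goes from +2.3 kcal/mol to +1.4 kcal/mol: a move of 0.9 kcal/mol. Among 533 counted pairs that 315 reactions of the class form, by size, the median move is 1.2 kcal/mol for a barrier and 0.5 kcal/mol for a gap, and eight gaps of ten move by 0.9 kcal/mol or less; counted over the 344 pairs whose gap is called in the gas phase: the same order in the conductor-like model of acetonitrile in 308, the other order in none, too close to call in 36; the count holds this pair too. Turning to a further pair of the class, the estimate of the gap in the conductor-like model of acetonitrile is the gap in the gas phase, to within 0.9 kcal/mol in eight cases of ten; the barriers themselves move at least twice as far: 1.2 kcal/mol in the median against 0.5 kcal/mol; none of these numbers says how accurate the continuum model is. For this pair the gap's move is 0.9 kcal/mol: within the 0.9 kcal/mol of eight in ten; and the order stands: the lower barrier is the 2-furyl member's in the gas phase and in the conductor-like model of acetonitrile.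

How often such an estimate holds was counted on some computed cases of the class; for further cases it may hold less often.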